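`n1c(Cl)c2ncn(-c3c[c:8]([N:1]([CH2:2][CH:3]4C[CH2:7]4)[C:5](C)=[O:6])[cH:4]cc3)c2nc1C`

We start at the carbonyl carbon C5 and the nitrogen N1 bonded to it, for the bond C5-N1 is the part that turns in this molecule: `n1c(Cl)c2ncn(-c3c[c:8]([N:1]([CH2:2][CH:3]4C[CH2:7]4)[C:5](C)=[O:6])[cH:4]cc3)c2nc1C`. The motion is a turn around the carbon-nitrogen bond of an N-aryl amide. On the whiteboard, N1 carries three groups: the acetyl group through C5, a cyclopropylmethyl group through C2, and through C8 a benzene ring bearing a chlorinated fused heterocycle. OrbMol v2 (a neural network potential) provided both energies and geometries.

The forecaster began from the bond C5-N1 and reasoned that its partial double bond had to be broken, with the nitrogen ceasing to feed electrons into the carbonyl at the saddle point. A plain tertiary acetamide in the gas phase served as the reference, with nothing around the molecule to stabilise the polar flat form. The electron-poor aryl ring on N1 was judged to compete weakly for the nitrogen's electrons, and crowding around N1 was judged to destabilise the start, both effects pulling the barrier below that reference. The start was read as C2 beside O6, with the aryl ring beside the acetyl methyl and turned almost perpendicular to the amide plane, the habitual choice of tertiary anilides. The end put the ring beside O6 and the cyclopropylmethyl group beside the acetyl methyl, which brought an alkyl-methyl clash and pressed the oxygen's electrons toward the ring's pi cloud, only partly offset by a weak contact between O6 and the hydrogen on C4, and so the end was placed higher. At the saddle point the forecaster pictured the nitrogen pyramidalising and the axis stretching as it lost its double-bond character.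

Now we turn to the calculation. Numbers mean gas-phase electronic energy, measured from the starting minimum, unless said otherwise. We write down a 16.4 kcal/mol barrier in electronic energy. The barrier is that of one starting conformer. Alongside it we put a free energy barrier of 16.1 kcal/mol at 298 K (low modes treated after Grimme). The guess of 15.5 kcal/mol for the barrier in electronic energy turned out 0.9 kcal/mol too low. The board also carries a barrier of 10.7 kcal/mol in electronic energy for the way back. The step ends 5.7 kcal/mol above its start in electronic energy. In free energy at 298 K the end lies at 6.0 kcal/mol against the start. For the end minus the start in electronic energy the forecast was 2.0 kcal/mol, 3.7 kcal/mol too low. The potential was trained to match ωB97M-V in def2-TZVPD.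

We now follow the atoms around the turning bond. C2 and C8 trade places: C2 is on the side of O6 in the first minimum, C8 in the second minimum. The torsion angle O6-C5-N1-C2 is about -5° in the first minimum, 77° in the transition state and about 170° in the second minimum, and the dihedral angle O6-C5-N1-C8 is about -170° in the first minimum, -79° at the transition state and about 0° in the second minimum. At the saddle point C2 and C8 straddle the carbonyl plane and lean toward O6. At the transition state C5-N1 comes to 1.45 Å; it is 1.37 Å in the first minimum and 1.39 Å in the second minimum. The guess of 1.43 Å for the axis at the transition state lay 0.02 Å too short. At the transition state C5-O6 stands at 1.20 Å; it is 1.22 Å in the first minimum and 1.21 Å in the second minimum. In the first minimum the angle sum at N1 is 358°, at the transition state about 355°, in the second minimum 360°. Just one of the two ways over the top was computed.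

Our last column on the board is for the substituents of N1. A turn about C2-C3 comes with the motion: at the transition state the torsion angle N1-C2-C3-C7 comes to 89°; it is about 70° in the first minimum and about 115° in the second minimum. The group joined through N1-C8 turns as well: the departure from flat about N1-C8 is about 80° in the first minimum, about 10° at the transition state and about 40° in the second minimum.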